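The diene `[CH2:6]=[CH:9]/[CH:8]=[CH:7]/c1cccs1` carries a thiophene ring on C7, one terminus of its four-carbon chain, while the other terminus C6 is an unsubstituted methylene end. In the dienophile `[CH2:3]=[CH:4]C=O` the aldehyde group sits on C4, and C3 is again a methylene end. In the product `O=C[C@H:4]1[CH2:3][CH2:6][CH:9]=[CH:8][C@@H:7]1c1cccs1` the thienyl and aldehyde groups stand on neighbouring carbons of a cyclohexene ring. Two bonds form, C6-C3 and C7-C4. The bonds C6-C9, C8-C7 and C3-C4 each drop to a single bond, and C9-C8 rises to a double bond. At the transition state the reacting atoms form a ring of six atoms, with the exo shape and the aldehyde partner s-cis.

From the structures alone, the forecaster reasoned that the thienyl group, conjugated with the diene, should make the diene a better donor. The forecaster thought that the aldehyde would draw electron density out of the dienophile, so a lowered barrier was expected. For the reaction energy the forecaster argued that turning two pi bonds into two sigma bonds should release much energy. It reasoned that the product would give up the conjugation between thiophene and diene, so the release should be smaller than for a bare diene.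

Every energy needs its convention: the level is ωB97M-V/def2-TZVP//B3LYP-D3(BJ)/def2-SVP in the gas phase and the energies are given in electronic energy, unless something else is named; a barrier is counted from the separated molecules. For this saddle point the calculation gives a barrier in electronic energy above the separated molecules at ωB97M-V/def2-TZVP//B3LYP-D3(BJ)/def2-SVP in the gas phase that comes to 15.9 kcal/mol. On the height of the climb, the blind forecast of 15.5 kcal/mol for the barrier in electronic energy above the separated molecules at ωB97M-V/def2-TZVP//B3LYP-D3(BJ)/def2-SVP in the gas phase lies 0.4 kcal/mol under the calculated value and counts as a hit. The other side of the profile is a reaction energy of -41.2 kcal/mol in electronic energy between the separate, relaxed molecules of the two sides at ωB97M-V/def2-TZVP//B3LYP-D3(BJ)/def2-SVP in the gas phase. The blind forecast of -35.0 kcal/mol for the reaction energy in electronic energy between the separate, relaxed molecules of the two sides at ωB97M-V/def2-TZVP//B3LYP-D3(BJ)/def2-SVP in the gas phase lies 6.2 kcal/mol over the calculated value.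

The same saddle point can be quoted in other kinds of energy. With the vibrational ground state included, going from electronic energy to electronic energy with zero-point energy at B3LYP-D3(BJ)/def2-SVP in the gas phase raises the barrier, counted from the separated molecules, by 2.1 kcal/mol. The thermal terms lead to a barrier in enthalpy above the separated molecules at ωB97M-V/def2-TZVP//B3LYP-D3(BJ)/def2-SVP in the gas phase that comes to 17.1 kcal/mol. The step to free energy comes next: going from electronic energy to free energy (harmonic, 1 atm) at B3LYP-D3(BJ)/def2-SVP in the gas phase raises the barrier, counted from the separated molecules, by 14.9 kcal/mol. The result is a barrier in free energy (harmonic, 1 atm) above the separated molecules at ωB97M-V/def2-TZVP//B3LYP-D3(BJ)/def2-SVP in the gas phase that comes to 30.8 kcal/mol. The soft vibrations can be handled differently. In the treatment after Grimme, the entropy of each vibration is placed between that of a harmonic oscillator and that of a free rotor, closer to the rotor the softer the vibration is, while zero-point energy and enthalpy stay harmonic. Treated so, the step has a barrier in free energy (low modes after Grimme, 1 atm) above the separated molecules at ωB97M-V/def2-TZVP//B3LYP-D3(BJ)/def2-SVP in the gas phase that comes to 31.6 kcal/mol. The standard state remains to be chosen, and with the harmonic entropies the other choice yields a barrier in free energy (harmonic, 1 M) above the separated molecules at ωB97M-V/def2-TZVP//B3LYP-D3(BJ)/def2-SVP in the gas phase that comes to 28.9 kcal/mol. Both changes applied to the same saddle point leave a barrier in free energy (low modes after Grimme, 1 M) above the separated molecules at ωB97M-V/def2-TZVP//B3LYP-D3(BJ)/def2-SVP in the gas phase that comes to 29.7 kcal/mol.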